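Which bonds change in the step `C[Se@@:3](=[O:6])[CH2:4]/[CH:5]=[CH:9]/C1CCC1>>C[Se:3][O:6][C@@H:9](C1CCC1)[CH:5]=[CH2:4]`, and how does its computed barrier stand within its class?

In the reactant `C[Se@@:3](=[O:6])[CH2:4]/[CH:5]=[CH:9]/C1CCC1`, Se3 carries a methyl group, the doubly bonded O6 and the methylene carbon C4. C4 is attached to C5 of a double bond between C5 and C9, drawn trans, and C9 bears one hydrogen and a cyclobutyl group.

As drawn, from left to right, this step is a [2,3]-sigmatropic rearrangement of an allylic sulfoxide or selenoxide (the Mislow-Evans type).

In the product `[CH2:4]=[CH:5][C@@H:9]([O:6][Se:3]C)C1CCC1`, O6 links the methyl-bearing Se3 to C9, which holds one hydrogen, the cyclobutyl group and a vinyl group made of C5 and C4. The bond C9-O6 forms and the bond C4-Se3 breaks. Se3-O6 drops to a single bond, C9-C5 drops to a single bond, and C5-C4 rises to a double bond. At the transition state, the reacting atoms Se3, O6, C9, C5 and C4 form a ring of five atoms. Se3 is drawn as a stereocentre in the reactant, and C9 is drawn as one in the product.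

All barriers rest on electronic energies from B3LYP-D3(BJ)/def2-SVP; barriers are heights above the reactant at its lowest located minimum; nothing was optimised in a solvent model: the gas-phase geometries are kept, and the energy in such a model is computed on them as they are. For this step a barrier of 7.7 kcal/mol in the gas phase stands beside one of 10.8 kcal/mol in a conductor-like polarizable continuum model of acetonitrile; the shift with the change of medium is +3.1 kcal/mol. Across the 157 steps counted in this class, a median shift of +2.8 kcal/mol is found, and a span of +1.9 kcal/mol to +3.4 kcal/mol for eight of ten; this step, itself counted, lies within that span. For a further step that belongs to this class, its barrier in the gas phase plus 2.8 kcal/mol stands for the one in the conductor-like model of acetonitrile; the margin that goes with the estimate is 0.9 kcal/mol, the span's greatest distance from the median; no error of a continuum model is in that margin, only the spread of the shift. Taking this step as the case, 7.7 kcal/mol plus 2.8 kcal/mol is 10.5 kcal/mol; computed in the conductor-like model of acetonitrile, the barrier is 10.8 kcal/mol, and that leaves 0.3 kcal/mol, inside the margin; the barrier in the gas phase, left as it is, lies 3.1 kcal/mol from the value computed in the conductor-like model of acetonitrile.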